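How high is the barrier for this step? That is a fair question, and the drawing comes first.

`Fc1ccc([C@@H]2C[C:1](=[O:6])c3ccccc3N2)c(F)c1.[FeH2:5]<-1<-2(<-[P:8](C)(CC[NH:3]2CC[P]1(C)C)C)<-[C-]#[O+]>>[FeH+:5]<-1<-2(<-[C-]#[O+])<-[P](C)(C)CC[NH:3]2CC[P:8]1(C)C.Fc1ccc([C@@H]2C[C@H:1]([O-:6])c3ccccc3N2)c(F)c1`

The origin of both energies and geometries is a neural network potential named OrbMol v2. In the drawing an arrow marks a bond for which the ligand gives both electrons. On the left stands the organic partner, a ketone with carbonyl carbon C1 and oxygen O6. Its ring also holds a methylene carbon, a carbon bearing a difluorophenyl group, a nitrogen with its hydrogen, and an edge shared with a benzene ring. At the start the two molecules form a single complex.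

Now look at the metal. In the starting complex Fe5 bears carbon monoxide and an amine pincer with two dimethylphosphino arms. Fe5 also carries the hydrogens H5a and H5b. The pincer nitrogen N3 carries H3, and a carbon chain links N3 to each phosphorus, one of which is P8. In the drawing C1-H5a forms, and Fe5-H5a breaks. As drawn, the step is a hydride transfer from iron to a carbonyl carbon, which gives an ion pair. On the far side of the step, the drawing puts a positive charge on Fe5 and a negative charge on O6, and C1 is now a stereocentre with a set configuration. H5b, the carbon monoxide and the pincer all remain on Fe5.

The drawing leaves several things open, and each can be put as a question. Which spin state does the iron complex take? The complex was taken as a singlet throughout. Where does this step stand in the cycle? This is one step of the cycle, from a complex treated as already formed. Where does O6 finish? The step ends at an ion pair, in which O6 is held by H3 on N3. What becomes of H5a on the metal side? The drawing leaves it out, but at the end H5a is still held by Fe5 as well.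

What about the shape along the way? No bond lengths are given for the start and the end, as too few were checked. How far has H5a travelled at the top of the climb? C1-H5a is 1.58 Å in the transition state, and Fe5-H5a is 1.63 Å in the transition state. What is the oxygen doing by then? At the saddle point O6···H3 measures 1.88 Å, and N3-H3 is 1.03 Å in the transition state. At the saddle point O6-C1 stands at 1.26 Å. The metal's other contacts complete the picture. Fe5-H5b is 1.55 Å in the transition structure, and Fe5-N3 is 2.07 Å at the saddle. At the transition state Fe5-P8 stands at 2.20 Å.

Now for the energies and your question. OrbMol v2 was fitted to ωB97M-V/def2-TZVPD; a small network trained at that level on like steps corrected the electronic energies. Zero-point energy is missing from the electronic energies, while a hydrogen moves in this step. Gas-phase electronic energy is meant, counted from the first minimum. The answer is a barrier of 7.6 kcal/mol. Only one starting conformer and arrangement of the partners was followed. The end lies 4.8 kcal/mol above the start, which leaves 2.8 kcal/mol for the reverse step. One barrier of the step, forward or back, is near the method's error.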